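Which bonds change when this bridged compound loses acetylene, and what barrier does the step carry?

Start with the groups on and beside the reacting atoms in `COC(=O)c1ccc([C:5]2=[C:2](C#N)[C@@H:9]3O[C@H:6]2[CH:4]=[CH:1]3)cc1>>COC(=O)c1ccc(-[c:5]2[c:2](C#N)[cH:9]o[cH:6]2)cc1.[CH:1]#[CH:4]`. The step drawn here, read from left to right, is a retro-Diels-Alder loss of an alkyne from a 7-oxanorbornadiene to a furan.

The reactant has two bridgehead carbons, C9 and C6, and each bears one hydrogen. Three bridges join them. One is a single oxygen atom, bonded to both C9 and C6. One runs through C2 and C5, which are joined by a double bond; C2 bears the cyano group and stands next to C9, while C5 bears a benzene ring and stands next to C6. That benzene ring carries a methyl ester group para to C5. The third bridge runs through C1 and C4, also joined by a double bond, and these two carbons bear one hydrogen each and no other group. C1 is bonded to C9, and C4 to C6.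

In this step two bonds break, C9-C1 and C6-C4, and the whole bridge of C1 and C4 leaves the bicycle. C4-C1, a double bond in the reactant, becomes the triple bond of acetylene, `C#C`. In the ring that stays, C9-C2 rises to a double bond, C5-C6 rises to a double bond, and C2-C5 drops to a single bond. The other product, `COC(=O)c1ccc(-[c:5]2[cH:6]o[cH:9][c:2]2C#N)cc1`, is a furan, a five-membered ring with one oxygen. Its ring carries the cyano group on C2 and the benzene ring on C5, side by side, with a hydrogen on each of C9 and C6, the two carbons bonded to the oxygen.

Geometries from B3LYP-D3(BJ)/def2-SVP; on them electronic energies in the gas phase, barriers from the reactant at its lowest located minimum. This step's barrier is 40.1 kcal/mol at B3LYP/def2-SVP and 39.9 kcal/mol at B3LYP-D3(BJ)/def2-SVP: it moves by -0.2 kcal/mol. That move has a median of -0.1 kcal/mol in its class (153 steps computed alike) and runs from -0.5 kcal/mol to +0.7 kcal/mol in eight of ten: this step lies inside that span. Between B3LYP/def2-SVP and B3LYP-D3(BJ)/def2-SVP the class's median move is small, -0.1 kcal/mol: on a next step of this class computed alike it is the allowance that counts: 0.8 kcal/mol around the barrier at B3LYP/def2-SVP with the median added, as in eight of ten or more of these steps. For this step the sum is 40.0 kcal/mol and the barrier at B3LYP-D3(BJ)/def2-SVP 39.9 kcal/mol: 0.1 kcal/mol apart, within the allowance.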